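Begin at the reactant end of the path, before any bond has started to change. There stands one neutral molecule, with no second partner and no formal charge on any atom. The step as drawn is `COCc1cc[c:5]([O:6]/[C:8](C(F)(F)F)=[N:4]/C)cc1>>COCc1cc[c:5]([N:4](C)[C:8](C(F)(F)F)=[O:6])cc1`. As drawn, from left to right, this step is a Chapman rearrangement.

The reactant, `C/[N:4]=[C:8](/[O:6][c:5]1ccc(COC)cc1)C(F)(F)F`, is an aryl imidate, and four labelled atoms carry the change. C5 is a carbon of a benzene ring. O6 links C5 to C8, and C8 is joined by a double bond to N4. The aryl group therefore stands on oxygen, and the nitrogen is the doubly bound end of the chain C5, O6, C8, N4. N4 bears a methyl group. C8 bears a trifluoromethyl group. The two ring carbons on either side of C5 each carry a hydrogen. The one substituent on the ring is a methoxymethyl group, on the ring carbon opposite C5, so it stands para to O6.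

The product end of the path holds `COCc1cc[c:5]([N:4](C)[C:8](=[O:6])C(F)(F)F)cc1`, an amide. The aryl group now stands on N4, which carries three carbon substituents: the ring carbon C5, the methyl group and C8. C8 carries O6 as a carbonyl oxygen and keeps its trifluoromethyl group.

Read bond by bond, the drawn change is short. C5-N4 forms, a new bond between the ring carbon and the nitrogen. C5-O6 breaks, and the ring carbon gives up its oxygen. O6-C8 rises to a double bond. C8-N4 drops to a single bond. One bond thus forms and one breaks, while the other two stay between the same atoms and change their order. The methyl group, the trifluoromethyl group and the methoxymethyl group stand on the same atoms at both ends of the path. A path followed from the saddle point runs down to both of these structures, and the question for this step is how far C5-N4 and C5-O6 have come at that saddle point.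

At B3LYP-D3(BJ)/def2-SVP in the gas phase: electronic energies, counted from the minimum at the reactant end of the path; a bond's progress is the share made of its change in Wiberg bond order between the path's two ends. 43.7 kcal/mol up to the saddle point, -19.3 kcal/mol from end to end of the path. At the saddle point C5-N4 measures 1.93 Å (bond order 0.45) and C5-O6 measures 1.81 Å (bond order 0.49). 47%: so far, on the mean, the two forming and breaking bonds have come at the saddle point; over 111 steps of the class, computed alike, the median is 46%, and the middle eight tenths run from 45% to 47%: this step lies at the upper edge of that span, within a point of its end. Of these steps the half with a reaction energy of -18.7 kcal/mol or under has its saddle points at a median of 46%, the other half at 46%: within a point of each other: in this class the two halves do not part; this step is of the more downhill half. Three classes, computed alike and ordered by their median reaction energies, each with that median and, behind it, the median of how far the bonds have come at its saddle points: a diimide reduction of an alkyne, 68 steps: -89.5 kcal/mol, 15%; this step's class, 111 steps: -18.7 kcal/mol, 46%; a 1,5-shift of an acyl group between the two oxygens of an enol ester of a 1,3-dicarbonyl compound, 175 steps: +0.3 kcal/mol, 50%. On a next step of this step's class allow for one point to either side of the class's median: eight of ten or more of its steps lie within that.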